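`C[S:4]C(F)(F)F.N#Cc1cccc([C:9](=[O:5])[O:2][OH:6])c1`

Which of the bonds S4-O6, H6-O5, O6-H6 and O6-O2 have to be made and which broken in `C[S:4]C(F)(F)F.N#Cc1cccc([C:9](=[O:5])[O:2][OH:6])c1>>C[S@:4](C(F)(F)F)=[O:6].N#Cc1cccc([C:9]([OH:5])=[O:2])c1`, and what barrier belongs to this step? The step drawn here, read from left to right, is an oxidation of a sulfide or thiophene at sulfur by a peracid.

S4-O6 and H6-O5 have to be made, and O6-H6 and O6-O2 have to be broken. Two other bonds change their order as drawn: O2-C9 rises to a double bond and C9-O5 drops to a single bond.

The sulfide `C[S:4]C(F)(F)F` supplies S4. This sulfur has two single bonds, both to carbon: one to a methyl group and one to a trifluoromethyl group, whose carbon holds three fluorines. The peracid `N#Cc1cccc([C:9](=[O:5])[O:2][OH:6])c1` supplies the other reacting atoms, joined in one chain. H6 sits on O6, O6 is singly bonded to O2, O2 is singly bonded to C9, and C9 is doubly bonded to O5. Beyond these two oxygens, C9 has one further neighbour, a carbon of a benzene ring of six carbons. That ring bears a cyano group, and one ring carbon lies between the carbon that bears C9 and the carbon that bears the cyano group. Neither molecule carries a formal charge. The ring and the cyano group have no bond among those that change.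

Two molecules react and two molecules result. O6 is the one atom of the peracid that ends up bonded to the sulfide, whereas C9, O2, O5 and H6 remain in one molecule. New on the right are the sulfoxide `C[S@:4](C(F)(F)F)=[O:6]`, in which S4 bears O6 beside its methyl and trifluoromethyl groups and is drawn with a defined configuration, and the carboxylic acid `N#Cc1cccc([C:9]([OH:5])=[O:2])c1`, in which C9 bears a hydroxyl group, O5 with the former H6, and a double bond to O2.

B3LYP-D3(BJ)/def2-SVP for energies, geometries and harmonic frequencies alike, ideal gases at 298.15 K and 1 atm each; in this class two molecules meet at the saddle point, and barriers count from the separated molecules. A Gibbs free energy of activation adds to the electronic barrier the changes in zero-point energy, thermal enthalpy and, times minus the temperature, entropy. 10.0 kcal/mol in electronic energy, 20.7 kcal/mol in free energy: a correction of +10.7 kcal/mol. By itself the entropy term is +11.0 kcal/mol: two molecules that moved freely are one unit at the saddle point, and that motion is now vibration. In the 69 reactions counted for this class the median correction is +10.5 kcal/mol, four in five from +9.8 kcal/mol to +11.9 kcal/mol; here it lies inside that range. What to try on a further reaction of the class: add 10.5 kcal/mol, allow a margin of 1.4 kcal/mol; at least four cases in five stayed inside that. 10.0 kcal/mol plus 10.5 kcal/mol makes 20.5 kcal/mol; computed: 20.7 kcal/mol; the gap, 0.2 kcal/mol, lies inside the margin.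

How often such an estimate holds was counted on some computed cases of the class; for further cases it may hold less often.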